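`CC(=O)OC[C:3]1=[CH:9][C@H:7](C)[S:4](=O)(=O)[CH2:8]1>>CC(=O)OC[C:3](/[CH:9]=[CH:7]/C)=[CH2:8].O=[S:4]=O`

`C[C@@H:7]1[CH:9]=[C:3](C(F)(F)F)[CH2:8][S:4]1(=O)=O>>C/[CH:7]=[CH:9]/[C:3](C(F)(F)F)=[CH2:8].O=[S:4]=O`

Each of the two reactions drawn here, read from left to right, is a cheletropic loss of sulfur dioxide from a 3-sulfolene to a diene.

One group differs between the two structures: the acetoxymethyl member carries an acetoxymethyl group where the trifluoromethyl member carries a trifluoromethyl group, and the rest of the drawing is identical except for the configuration at C7, which does not affect the barriers, as C7 is the only stereocentre. Each reactant is a five-membered ring of one sulfur and four carbons. Going round it: S4, which carries two oxygens; C7, which carries a methyl group; C9; C3; C8; and back to S4. C9-C3 is the ring's double bond. In both members, two bonds break: C7-S4 and C8-S4. C7-C9 rises to a double bond, C3-C8 rises to a double bond, and C9-C3 drops to a single bond. Note for later: the changed group sits on C3. It is bonded there through a methylene carbon in the acetoxymethyl member, and through a carbon bearing three fluorines in the trifluoromethyl member. C3 has no bond to S4, but it is the direct neighbour of C8, whose bond to S4 breaks. The products are sulfur dioxide and an open-chain diene, with C8 as its methylene end, the changed group on C3, and the methyl group on C7.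

The geometries come from B3LYP-D3(BJ)/def2-SVP for both levels; the two barriers have the same kind of zero: the reactant at its lowest located minimum; two barriers that lie 1.0 kcal/mol or less apart count as too close to call; electronic energy and the gas phase apply to every barrier here.

For the acetoxymethyl member the barrier at B3LYP-D3(BJ)/def2-SVP is 16.2 kcal/mol, for the trifluoromethyl member it is 20.1 kcal/mol, a gap of 3.9 kcal/mol with the acetoxymethyl member as the lower.

At B3LYP-D3(BJ)/def2-TZVP one finds a barrier of 22.2 kcal/mol for the acetoxymethyl member and of 24.3 kcal/mol for the trifluoromethyl member; the gap is 2.1 kcal/mol, and the lower barrier is the acetoxymethyl member's.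

The barriers move by +6.0 kcal/mol for the acetoxymethyl member and by +4.2 kcal/mol for the trifluoromethyl member between B3LYP-D3(BJ)/def2-SVP and B3LYP-D3(BJ)/def2-TZVP; taken as the trifluoromethyl member's barrier less the acetoxymethyl member's, the gap is +3.9 kcal/mol at B3LYP-D3(BJ)/def2-SVP and +2.1 kcal/mol at B3LYP-D3(BJ)/def2-TZVP, a move of 1.8 kcal/mol.

Over 438 counted pairs, made of 294 reactions of this class, the median size of a barrier's move is 4.9 kcal/mol, that of a gap's move 0.5 kcal/mol; 1.2 kcal/mol or less is the move of eight gaps in ten; of the 266 pairs whose gap is called at B3LYP-D3(BJ)/def2-SVP, the order at B3LYP-D3(BJ)/def2-TZVP is the same in 223, the reverse in none and too close to call in 43; this pair is among those counted.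

When a further pair of the class is taken up, the gap at B3LYP-D3(BJ)/def2-TZVP is estimated as the gap at B3LYP-D3(BJ)/def2-SVP, plus or minus 1.2 kcal/mol in eight cases of ten; against a gap's 0.5 kcal/mol, a barrier's own median move is 4.9 kcal/mol: twice as much or more; none of these numbers says how accurate either level is.

For this pair the gap's move is 1.8 kcal/mol: beyond the 1.2 kcal/mol that covers eight cases of ten; the order of the two holds, with the acetoxymethyl member the lower at B3LYP-D3(BJ)/def2-SVP as at B3LYP-D3(BJ)/def2-TZVP.

How often such an estimate holds was counted on some computed cases of the class; for further cases it may hold less often.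

With the geometries unchanged, a better level, ωB97M-V/def2-TZVP, gives barriers of 30.7 kcal/mol for the acetoxymethyl member and 33.3 kcal/mol for the trifluoromethyl member.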